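For `CO[C:2](=O)[C@:6]1(C)[CH:4]=[CH:1][CH:3]=[C:9]1C(F)F>>CO[C:2](=O)[C@:9]1(C(F)F)[C:6](C)=[CH:4][CH:1]=[CH:3]1`, which bonds are made and broken, and what barrier does the calculation give for the step? The bond to be made is C2-C9, and the bond to be broken is C2-C6. As drawn, from left to right, this step is a [1,5]-sigmatropic shift of an acyl group around a cyclopentadiene ring. The reactant is a methyl ester built on a substituted cyclopentadiene. Its five-membered ring runs C6, C4, C1, C3, C9 and back to C6. C6 is the one saturated ring carbon: it bears a methyl group and the ester group, and within the ring it is bonded to C4 and C9. C2 is the carbonyl carbon of that ester group. It carries the carbonyl oxygen and the methoxy group, and its one bond to the ring is C2-C6. The two double bonds of the ring are C1-C4 and C9-C3, and the single bond C3-C1 joins them. C9 carries the difluoromethyl group and no hydrogen, while C4, C1 and C3 each carry one hydrogen. C6 and C9 are neighbours in the ring, so the ester group passes between two adjacent ring atoms, and C2 keeps both its oxygen substituents. The ring stays five-membered, and its double bonds shift: C6-C4 rises to a double bond, C3-C1 rises to a double bond, C9-C3 drops to a single bond, and C1-C4 drops to a single bond. C9 is now the saturated ring carbon, bearing the ester group and the difluoromethyl group, and C6 bears the methyl group. Both barriers are electronic energies in the gas phase, counted from the reactant at its lowest located minimum, on geometries from B3LYP-D3(BJ)/def2-SVP. The barrier of this step: 29.5 kcal/mol at M06-2X/def2-TZVP; 31.4 kcal/mol at ωB97M-V/def2-TZVP; the move, +1.9 kcal/mol. That move has a median of +1.6 kcal/mol in its class (136 steps computed alike) and runs from +1.2 kcal/mol to +1.9 kcal/mol in eight of ten: this step lies at the upper edge of that span. For a next step of this class computed alike: add the class's median to the barrier at M06-2X/def2-TZVP and allow for 0.4 kcal/mol: in eight of ten or more of these steps the sum lay that near the barrier at ωB97M-V/def2-TZVP. On this step itself 29.5 kcal/mol with the median added gives 31.1 kcal/mol, 0.3 kcal/mol from the 31.4 kcal/mol at ωB97M-V/def2-TZVP: within that allowance; without the median added the miss is 1.9 kcal/mol; this step is one of the 136 steps counted.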